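`CC(=O)O/[CH:8]=[CH:1]/[CH:6]=[CH:2]/C.C/[CH:4]=[CH:5]\C=O`

How high is the barrier of this step, and how much does that number depend on the level of theory?

Let us start with the ring of six reacting atoms at the saddle point, C8, C1, C6, C2, C4 and C5, in this step: `CC(=O)O/[CH:8]=[CH:1]/[CH:6]=[CH:2]/C.C/[CH:4]=[CH:5]\C=O>>CC(=O)O[C@H:8]1[CH:1]=[CH:6][C@@H:2](C)[C@H:4](C)[C@@H:5]1C=O`

The step drawn here, read from left to right, is a Diels-Alder reaction.

Now read the two molecules. One reactant, `C/[CH:2]=[CH:6]/[CH:1]=[CH:8]/OC(C)=O`, is a chain with double bonds C8-C1 and C6-C2, an acetoxy group on C8 and a methyl group on C2. The other, `C/[CH:4]=[CH:5]\C=O`, has the double bond C4-C5, with a methyl group on C4 and a formyl group on C5. Two bonds form, C2-C4 and C8-C5. C6-C1 rises to a double bond, while C2-C6, C1-C8 and C4-C5 each drop to a single bond. The saddle point is exo, with the formyl group s-cis to the C4-C5 double bond.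

Those structures, the saddle point and the minima on both sides, were optimised at B3LYP-D3(BJ)/def2-SVP. Every other level here is a single point on those geometries. That leaves two open questions. What barrier does each level give for this one saddle point? And how far does each single point stand from the geometry's own level?

Unless something else is named, an energy here is an electronic energy at B3LYP-D3(BJ)/def2-SVP in the gas phase and a barrier is counted from the separated molecules. On that footing the step has a barrier that comes to 15.1 kcal/mol above the separated molecules, in electronic energy at B3LYP-D3(BJ)/def2-SVP in the gas phase. The single points begin with a barrier that comes to 27.5 kcal/mol above the separated molecules, in electronic energy at B3LYP/6-31G(d)//B3LYP-D3(BJ)/def2-SVP in the gas phase. The second single point brings a barrier that comes to 19.0 kcal/mol above the separated molecules, in electronic energy at B3LYP-D3(BJ)/def2-TZVP//B3LYP-D3(BJ)/def2-SVP in the gas phase. The last one carries a barrier that comes to 21.4 kcal/mol above the separated molecules, in electronic energy at ωB97M-V/def2-TZVP//B3LYP-D3(BJ)/def2-SVP in the gas phase.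

Now the two ends of the step, taken in the same order of levels. The geometry's own level assigns the step a -38.8 kcal/mol reaction energy between the separate, relaxed molecules of the two sides, in electronic energy at B3LYP-D3(BJ)/def2-SVP in the gas phase. The single points then give a -27.1 kcal/mol reaction energy between the separate, relaxed molecules of the two sides, in electronic energy at B3LYP/6-31G(d)//B3LYP-D3(BJ)/def2-SVP in the gas phase. Next stands a -32.3 kcal/mol reaction energy between the separate, relaxed molecules of the two sides, in electronic energy at B3LYP-D3(BJ)/def2-TZVP//B3LYP-D3(BJ)/def2-SVP in the gas phase. The last entry is a -43.9 kcal/mol reaction energy between the separate, relaxed molecules of the two sides, in electronic energy at ωB97M-V/def2-TZVP//B3LYP-D3(BJ)/def2-SVP in the gas phase.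

Back to the saddle point, and to your question of how much depends on the level. For the first single point, in electronic energy in the gas phase, the change from B3LYP-D3(BJ)/def2-SVP to B3LYP/6-31G(d)//B3LYP-D3(BJ)/def2-SVP raises the barrier, counted from the separated molecules, by 12.4 kcal/mol. For the second, in electronic energy in the gas phase, the change from B3LYP-D3(BJ)/def2-SVP to B3LYP-D3(BJ)/def2-TZVP//B3LYP-D3(BJ)/def2-SVP raises the barrier, counted from the separated molecules, by 3.9 kcal/mol. And for the last, in electronic energy in the gas phase, the change from B3LYP-D3(BJ)/def2-SVP to ωB97M-V/def2-TZVP//B3LYP-D3(BJ)/def2-SVP raises the barrier, counted from the separated molecules, by 6.3 kcal/mol.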